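Look at the groups on the reacting atoms as you read this drawing: `FC(F)(F)c1cccc([C:5]#[N+:2][O-:8])c1.COC(=O)[C:4]#[C:9]C(F)(F)F>>COC(=O)[c:4]1[c:5](-c2cccc(C(F)(F)F)c2)[n:2][o:8][c:9]1C(F)(F)F`. The step drawn here, read from left to right, is a 1,3-dipolar cycloaddition of a nitrile oxide to an alkyne. What do you find in the nitrile oxide? C5 carries a benzene ring, and that ring has a trifluoromethyl group at its meta position. The formal charges stand on N2, plus, and on O8, minus. And the partner? It is an alkyne, with a triple bond between C4 and C9. C4 carries a methyl ester group, and C9 carries a trifluoromethyl group. How many molecules do you count on each side? Two on the left, one on the right. That one molecule contains a ring of five atoms: C4, C5, N2, O8 and C9. Which bonds are new? Two bonds form, C5-C4 and O8-C9. You can now see how the partners are joined: the carbon with the benzene ring is bonded to the carbon with the ester group, and the oxygen is bonded to the carbon with the trifluoromethyl group. Which bonds are gone? Every link between two atoms on the left is still there on the right; what is gone is the triple bond in two places. C5-N2 and C4-C9 are triple on the left, and each is drawn double on the right, in the ring form with alternating bonds. The formal charges on N2 and O8 are gone as well. The two reaction energies told here are taken between the separate, relaxed molecules of the two sides, as the product side's energy less the reactant side's; everything here is at B3LYP-D3(BJ)/def2-SVP in the gas phase, the geometries and harmonic frequencies too; the class is one in which two molecules become one. The electronic reaction energy of this step, -84.6 kcal/mol, becomes -80.6 kcal/mol with zero-point energy: the correction amounts to +4.0 kcal/mol. Joining two molecules into one turns part of their free motion into vibrations; each vibration holds zero-point energy even at absolute zero, and the product side carries more of that energy. Class aside, over 22,029 computed steps in which two molecules become one, none larger than 28 non-hydrogen atoms, the corrections have their median at +4.5 kcal/mol; +3.4 kcal/mol to +5.6 kcal/mol holds four in five; without a class to go by, the estimate is the electronic reaction energy plus 4.5 kcal/mol, give or take 1.1 kcal/mol. That margin comes from the classes counted, most of them cycloadditions, and holds less often outside them. For the 231 steps counted in this class alone the correction has a median of +4.7 kcal/mol and spans +3.9 kcal/mol to +5.1 kcal/mol in four cases of five; the step told here stands inside that range. For a further step of the class: add 4.7 kcal/mol to its electronic reaction energy to obtain the one with zero-point energy; margin 0.8 kcal/mol, as far as that range reaches from the median; a margin here is on the correction alone, not on the reaction energy's own accuracy. Here the rule by the count of molecules yields -80.1 kcal/mol and the calculation -80.6 kcal/mol: a gap of 0.5 kcal/mol, inside that rule's margin of 1.1 kcal/mol. By the class's rule the estimate is -84.6 kcal/mol plus 4.7 kcal/mol, or -79.9 kcal/mol: a gap of 0.7 kcal/mol to the computed -80.6 kcal/mol, inside that rule's margin of 0.8 kcal/mol; on this step the rule by the count of molecules is the closer of the two.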